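`CC(C)(C)C=[C:1]=[O:6].O=[C:4]=[CH:3]F`

Two bonds have to be made here: C3-C1 forms, joining the two molecules carbon to carbon, and C4-O6 forms, joining them carbon to oxygen. Nothing is cut outright. In the same step C3-C4 drops to a single bond and C1-O6 drops to a single bond. Written out with its labels, the reaction is `CC(C)(C)C=[C:1]=[O:6].O=[C:4]=[CH:3]F>>CC(C)(C)/C=[C:1]1\[O:6][C:4](=O)[C@@H:3]1F`.

One molecule is tert-butylketene, `CC(C)(C)C=[C:1]=[O:6]`. Its C1 is the central carbon of the ketene unit: double-bonded to O6 on one side and, on the other, to an unlabelled carbon that carries one hydrogen and the tert-butyl group. So the tert-butyl group stands on no reacting atom; it is one carbon away from C1. The other molecule is fluoroketene, `O=[C:4]=[CH:3]F`. Here C4 is the central carbon, double-bonded to C3 and to an unlabelled oxygen. C3 carries the fluorine and one hydrogen directly, so that halogen does sit on a reacting atom.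

The product is `CC(C)(C)/C=[C:1]1\[O:6][C:4](=O)[C@@H:3]1F`. It holds a four-membered ring. Going round that ring from C1, the atoms are O6, C4, C3, and back to C1. O6 is the ring oxygen, bonded to C1 and to C4. C4 keeps its unlabelled oxygen as a carbonyl group, outside the ring. C3 is now a ring carbon with four single bonds: to C1, to C4, to the fluorine and to its hydrogen, and it is drawn as a stereocentre. C1 keeps its double bond to the unlabelled carbon, which lies outside the ring and still carries the tert-butyl group and its hydrogen. The fluorine ends up on the ring, the tert-butyl group off it, one carbon out from C1.

47 reactions that we have computed ourselves make up a card of this reaction's class: each, as drawn, a [2+2] cycloaddition of two ketenes to a 4-alkylidene beta-lactone (the diketene type), each with a path that joins its two ends; all of them pair two ketenes with at most one group each, and have a halogen as their varied group. At ωB97M-V/def2-TZVP//B3LYP-D3(BJ)/def2-SVP in the gas phase, all energies are electronic; a barrier counts from the separated molecules. The card's median barrier is 13.7 kcal/mol, and eight of ten of its barriers lie between 9.3 kcal/mol and 18.6 kcal/mol. How far such an estimate carries, the members show: left out in turn and given the median of the others, they are missed by 2.9 kcal/mol on the mean; for 40% of them the estimate lies within two kcal/mol. Made without this reaction, the estimate is 13.6 kcal/mol. Calculated, the barrier is 14.9 kcal/mol. Against the card's middle eight tenths this barrier lies inside the span. At 1.3 kcal/mol too low, the estimate's miss is smaller than the card's mean error of 2.9 kcal/mol. At the saddle point, for C3-C1 eight of ten of the card's reactions have 1.64 Å to 1.92 Å, the card estimates 1.78 Å, and the calculation gives 1.87 Å; for C4-O6 eight of ten of the card's reactions have 2.35 Å to 2.60 Å, the card estimates 2.44 Å, and the calculation gives 2.50 Å. By how far its bonds have changed, this is an early transition state.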